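`C[C:7](=[CH2:11])/[CH:1]=[CH:3]\[CH:2]=[CH:5]/[C:8](C=O)=[CH2:4]`

A: Look at the chain ends. C11 and C4 are terminal methylene carbons. C11 is double-bonded to C7, which carries a methyl group; C4 is double-bonded to C8, which carries a formyl group. Between C7 and C8 runs the stretch C1, C3, C2, C5, with a hydrogen on each carbon. The step as drawn is `C[C:7](=[CH2:11])/[CH:1]=[CH:3]\[CH:2]=[CH:5]/[C:8](C=O)=[CH2:4]>>C/[C:7]1=[CH:1]/[CH:3]=[CH:2]\[CH:5]=[C:8](\C=O)[CH2:4][CH2:11]1`.

B: So the methyl and formyl groups each stand one atom in from a reacting end. What changes in the drawing?

A: C11-C4 forms. C11-C7 and C8-C4 drop to single bonds. C1-C3 and C2-C5 drop to single bonds as well, while C7-C1, C3-C2 and C5-C8 rise to double bonds. The drawn product has an eight-membered ring, with the methyl group on one alkene carbon and the formyl group on another.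

B: What do we call the step?

A: As drawn, from left to right, this step is an 8 pi electrocyclic ring closure of an octatetraene. The barrier is counted from the lowest conformer of the tetraene; the reactant end of the computed path is a coiled form of the chain that lies above that conformer, so a height counted from that end is smaller and is not the barrier of the reaction.

B: Then several things are open. How high is the saddle point? How far does that height move from one level of theory to another on the same geometries? What does a continuum medium do to it? And where does the path end?

A: Start with the height, and with one convention: unless the sentence names something else, read every energy as electronic energy at ωB97M-V/def2-TZVP on geometries from B3LYP-D3(BJ)/def2-SVP in the gas phase and every barrier as measured from the reactant at its lowest located minimum. In the calculation the closure has a barrier that comes to 9.7 kcal/mol in electronic energy above the reactant at its lowest located minimum at ωB97M-V/def2-TZVP//B3LYP-D3(BJ)/def2-SVP in the gas phase.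

B: And on those same geometries, with other levels?

A: With the saddle point and the minima on both sides kept as optimised at B3LYP-D3(BJ)/def2-SVP, the barrier in electronic energy above the reactant at its lowest located minimum in the gas phase comes to 5.4 kcal/mol at B3LYP-D3(BJ)/def2-SVP, 5.2 kcal/mol at B3LYP-D3(BJ)/6-31G(d), 7.6 kcal/mol at ωB97X-D/def2-SVP and 9.7 kcal/mol at ωB97M-V/def2-TZVP.

B: Take the level of the geometries as the reference. Keep the functional and change the basis set.

A: With B3LYP-D3(BJ)/def2-SVP as the reference, B3LYP-D3(BJ)/6-31G(d)//B3LYP-D3(BJ)/def2-SVP moves the barrier, counted from the reactant at its lowest located minimum, by no more than 0.2 kcal/mol, in electronic energy in the gas phase: the two values count as about the same.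

B: Now keep the basis set and change the functional.

A: With B3LYP-D3(BJ)/def2-SVP as the reference, ωB97X-D/def2-SVP//B3LYP-D3(BJ)/def2-SVP gives a barrier, counted from the reactant at its lowest located minimum, that is 2.2 kcal/mol higher, in electronic energy in the gas phase.

B: Next come the continuum models, one medium at a time.

A: Going from the gas phase to a conductor-like polarizable continuum model of toluene at B3LYP-D3(BJ)/def2-SVP, in electronic energy, moves the barrier, counted from the reactant at its lowest located minimum, by 0.0 kcal/mol: the two values count as about the same. Going from the gas phase to the SMD (solvation model based on density) continuum model of toluene at B3LYP-D3(BJ)/def2-SVP, in electronic energy, moves the barrier, counted from the reactant at its lowest located minimum, by 0.2 kcal/mol: the two values count as about the same.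

B: And the second medium?

A: Going from the gas phase to a conductor-like polarizable continuum model of acetonitrile at B3LYP-D3(BJ)/def2-SVP, in electronic energy, moves the barrier, counted from the reactant at its lowest located minimum, by 0.1 kcal/mol: the two values count as about the same. Going from the gas phase to the SMD (solvation model based on density) continuum model of acetonitrile at B3LYP-D3(BJ)/def2-SVP, in electronic energy, moves the barrier, counted from the reactant at its lowest located minimum, by 0.2 kcal/mol: the two values count as about the same.

B: Where does the step lead?

A: The calculation finds a -22.8 kcal/mol reaction energy in electronic energy between the minima at the two ends of the path at B3LYP-D3(BJ)/def2-SVP in the gas phase. The closure has a -24.2 kcal/mol reaction energy in electronic energy between the minima at the two ends of the path at ωB97M-V/def2-TZVP//B3LYP-D3(BJ)/def2-SVP in the gas phase.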